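`CC[N+:3](=[CH2:5])[O-:9].Fc1ccccc1[C:8]#[CH:4]`

Two bonds have to be made, C5-C8 and O9-C4, and you can read both off the reaction as drawn: `CC[N+:3](=[CH2:5])[O-:9].Fc1ccccc1[C:8]#[CH:4]>>CC[N:3]1[CH2:5][C:8](c2ccccc2F)=[CH:4][O:9]1`. The step drawn here, read from left to right, is a 1,3-dipolar cycloaddition of a nitrone to an alkyne. And what has to be broken? Nothing breaks outright: C5-N3 drops to a single bond, and C8-C4 drops from a triple to a double bond. What are you looking at on the left? The nitrone is `[CH2:5]=[N+:3]([O-:9])CC`: N3 carries an ethyl group and a formal positive charge, O9 carries a formal negative charge, and C5 is a methylene end. Now the alkyne, `[CH:4]#[C:8]c1ccccc1F`. Its C4 is the terminal carbon, with one hydrogen, and C8 bears a benzene ring with a fluorine on the ring carbon next to the point of attachment. And on the right? The product, `CC[N:3]1[CH2:5][C:8](c2ccccc2F)=[CH:4][O:9]1`, has a five-membered ring of N3, C5, C8, C4 and O9, and you find no formal charge on any of its atoms. Each barrier stands above the separated molecules; all barriers rest on electronic energies from B3LYP-D3(BJ)/def2-SVP; nothing was optimised in a solvent model: the gas-phase geometries are kept, and the energy in such a model is computed on them as they are. This step's barrier is 7.0 kcal/mol in the gas phase and 11.2 kcal/mol in a conductor-like polarizable continuum model of acetonitrile; the shift with the change of medium is +4.2 kcal/mol. Among the steps counted for the class, 473 in all, this change of medium moves the barrier by +3.8 kcal/mol in the median; +2.3 kcal/mol to +5.1 kcal/mol covers eight of ten steps; this step belongs to those counted and lies within that span. Turning to a further step of this class, add 3.8 kcal/mol to the value in the gas phase, and the result estimates that step's barrier in the conductor-like model of acetonitrile; the margin that goes with the estimate is 1.5 kcal/mol (so far does the span reach from its median); the margin takes up the spread of the shift: how near a continuum model comes to a real solvent is another matter. This step's barrier by the rule is 7.0 kcal/mol plus 3.8 kcal/mol, which is 10.8 kcal/mol, while the conductor-like model of acetonitrile gives 11.2 kcal/mol, a distance of 0.4 kcal/mol, inside the margin; with nothing added the gap would be 4.2 kcal/mol.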